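`c1ccc(-c2ccc([C:10]3=[CH:4][C:7](=[O:3])[C:9](=[O:1])[O:5]3)cc2)nc1`

Let us start with what stands on the board. The reactant holds a five-membered ring with one oxygen in it. C9 is a carbonyl carbon with O1 on it, and its neighbours in the ring are O5 and C7. C7 carries O3, so two carbonyl groups sit side by side. C4 carries one hydrogen and is double-bonded to C10. C10 is bonded to O5 and also bears a phenyl ring, and that phenyl ring has a pyridine ring attached opposite C10.

The whole step reads `c1ccc(-c2ccc([C:10]3=[CH:4][C:7](=[O:3])[C:9](=[O:1])[O:5]3)cc2)nc1>>c1ccc(-c2ccc([C:10]([CH:4]=[C:7]=[O:3])=[O:5])cc2)nc1.[C-:9]#[O+:1]`. The step drawn here, read from left to right, is a loss of carbon monoxide from a furan-2,3-dione to an alpha-oxoketene.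

Two bonds break, O5-C9 and C9-C7, and both hang on C9, which leaves with O1 as carbon monoxide. On the right-hand side the ring is gone. O5-C10 rises to a double bond, C4-C10 drops to a single bond, C7-C4 rises to a double bond and C9-O1 rises to a triple bond. The organic product is a chain: C10 is a ketone carbon with O5 on it, C4 keeps its hydrogen, and C7 with O3 forms the ketene end. The phenyl and pyridine rings stand unchanged on both sides as drawn. The drawing alone leaves matters open for us: the place of the transition state, the height of the climb, and the order of the two breakings.

We need two conventions as we walk the path. Unless something else is named, an energy here is an electronic energy at B3LYP-D3(BJ)/def2-SVP in the gas phase, and a barrier is counted from the minimum at the reactant end of the path. Bond orders are Wiberg bond orders in the IAO basis.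

Where does the transition state lie? The transition state comes at 49% of the stretch of the path in which the bonds change. How high is the climb to it? The calculation gives a barrier in electronic energy above the minimum at the reactant end of the path at B3LYP-D3(BJ)/def2-SVP in the gas phase that comes to 28.8 kcal/mol. Right beside it stands a barrier in electronic energy above the minimum at the reactant end of the path at ωB97M-V/def2-TZVP//B3LYP-D3(BJ)/def2-SVP in the gas phase that comes to 28.4 kcal/mol. Is the transition state early or late? Judged by how far the bond changes have come, the transition state is late.

We keep our eyes on O5-C9 and C9-C7: 50% into the stretch of the path in which the bonds change, the electronic energy at B3LYP-D3(BJ)/def2-SVP in the gas phase stands at 28.9 kcal/mol above the minimum at the reactant end of the path; O5-C9 is 2.08 Å long (bond order 0.24), C9-C7 is 2.10 Å long (0.34).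

Do these two bonds change together or one after the other? Along the path O5-C9 changes before C9-C7. O5-C9 reaches half of its change at 27% of the stretch of the path in which the bonds change, and C9-C7 reaches half of its change at 43% of that stretch. Along the path the bonds change in one stage.

We stay with C9 and its two bonds, O5-C9 and C9-C7: 99% into the stretch of the path in which the bonds change, the electronic energy at B3LYP-D3(BJ)/def2-SVP in the gas phase stands at 23.9 kcal/mol above the minimum at the reactant end of the path; O5-C9 is 2.48 Å long (bond order 0.07), C9-C7 is 2.71 Å long (0.05).

At 99% of that stretch the path is not yet at its end: the energy there lies 4.2 kcal/mol above the minimum at the product end of the path. The step as a whole carries a reaction energy of 19.7 kcal/mol in electronic energy between the minima at the two ends of the path at B3LYP-D3(BJ)/def2-SVP in the gas phase. With the geometries unchanged, a better level, ωB97M-V/def2-TZVP, gives this step a reaction energy of +12.6 kcal/mol.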